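Notes to self on the ring contraction of `O=[C:6]1C[C:7](O)=[CH:1][O:4]1` to `O=C[C@@]1(O)CC1=O`.

The forecaster thought of this at once as an acyl carbon moving from oxygen to carbon inside a ring. What the drawings show: the reactant is a five-membered ring in which C6 carries a carbonyl oxygen and is bonded to the ring oxygen O4. O4 is bonded to C1, and C1 is double-bonded to C7, which carries the hydroxyl group. In the product C6 and C7 sit in a three-membered ring with the methylene carbon, and C1 with O4 has become a formyl group on C7. So C6-C7 forms and C6-O4 breaks. The labelled reaction is `O=[C:6]1C[C:7](O)=[CH:1][O:4]1>>O=[C:6]1C[C@:7]1(O)[CH:1]=[O:4]`, and the reacting atoms C6, C7, C1 and O4 make a ring of four atoms at the saddle point.

The forecaster reasoned that the hydroxyl group would push electron density toward C7 (a mistake, since this hydroxyl enriches the far alkene carbon, C1) and that the carbonyl group would make C6 open to attack. It reasoned that O4 would be stabilised as it leaves, since it should stay conjugated with C1 while the aldehyde appears. The forecaster judged that this would make the change feasible but that a heavy energetic price would remain. The product was expected to give up the conjugation of the enol ester and to take on a three-membered ring with a carbonyl in it. The forecaster expected the step to cost a great deal of energy, and it expected the barrier to lie above that cost, because the small ring would have to close while the carbon-oxygen bond was still partly in place. From that the forecaster inferred that the transition state would look like the product. The new carbon-carbon bond should then already be fairly short, and the breaking bond should be well stretched.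

Now the computed saddle point, geometry ahead of energy. It is characterised by a single imaginary frequency of 349i cm-1. For the closing bond the optimised structure has C6-C7 at 2.00 Å at the transition state, to be set beside C6-C7 at 1.51 Å at the product end of the path. The blind forecast of 1.80 Å for C6-C7 at the transition state came out 0.20 Å too short. The bond to the ring oxygen starts with C6-O4 at 1.37 Å at the reactant end of the path and the saddle point has C6-O4 at 2.38 Å at the transition state. On that distance, the forecast of 2.00 Å for C6-O4 came out 0.38 Å too short.

A convention to keep in mind: charges are IAO charges and bond orders are Wiberg bond orders in the IAO basis, at B3LYP-D3(BJ)/def2-SVP. In those terms C6-C7 has covered 38% of the way to its product bond order at the transition state, and C6-O4 has covered 86% of the way to its product bond order. Averaging is done for me: on average the two forming and breaking bonds stand at 62% of their change in bond order. Where that places the saddle point along the path: the blind forecast that the transition state would be late holds: the transition state is late.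

Energy comes at the end, with its convention: barriers are counted from the minimum at the reactant end of the path; unless something else is named they are given in electronic energy, in the gas phase, at M06-2X/def2-TZVP//B3LYP-D3(BJ)/def2-SVP. The two minima are separated by a reaction energy of 40.8 kcal/mol in electronic energy between the minima at the two ends of the path at M06-2X/def2-TZVP//B3LYP-D3(BJ)/def2-SVP in the gas phase. The climb to the saddle point is a barrier in electronic energy above the minimum at the reactant end of the path at M06-2X/def2-TZVP//B3LYP-D3(BJ)/def2-SVP in the gas phase that comes to 59.6 kcal/mol. As for the height, the blind forecast of 52.0 kcal/mol for the barrier in electronic energy above the minimum at the reactant end of the path at M06-2X/def2-TZVP//B3LYP-D3(BJ)/def2-SVP in the gas phase came out 7.6 kcal/mol too low.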